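Which bonds have to be made and broken in `c1ccc(OC[C:5]2([F:8])[N:3]=[N:2]2)cc1>>c1ccc(OC[C:5][F:8])cc1.[N:3]#[N:2]`? Nothing is made between atoms that were apart; what you break is C5-N3 and C5-N2. As drawn, from left to right, this step is a loss of dinitrogen from a diazirine to a carbene. What is the reactant, then? `[F:8][C:5]1(COc2ccccc2)[N:3]=[N:2]1` has a three-membered ring of C5, N3 and N2, with a double bond between N3 and N2. C5 is the one carbon of that ring, and it bears two groups outside the ring: F8 and a methylene carbon, whose oxygen links on to a phenyl ring. Neither nitrogen carries a substituent, and no atom in the drawing bears a formal charge. What do you get once C5-N3 and C5-N2 are gone? You get two molecules. N3-N2 rises to a triple bond in free dinitrogen, `N#N`. In `[F:8][C:5]COc1ccccc1`, C5 now has two neighbours, F8 and the methylene carbon, and it is the carbene centre. Barriers from the reactant at its lowest located minimum, in electronic energy, in the gas phase, on geometries optimised at B3LYP-D3(BJ)/def2-SVP. The barrier of this step: 36.7 kcal/mol at B3LYP-D3(BJ)/def2-SVP; 37.0 kcal/mol at ωB97M-V/def2-TZVP; the move, +0.3 kcal/mol. In its class the 106 steps computed alike have a median move of +1.1 kcal/mol; between 0.0 kcal/mol and +2.7 kcal/mol fall eight of ten moves: this step lies inside that span. Here the allowance outweighs the class's median move, +1.1 kcal/mol; on a next step computed alike the B3LYP-D3(BJ)/def2-SVP barrier and the class's median together estimate the barrier that ωB97M-V/def2-TZVP would give, allowance 1.6 kcal/mol: eight of ten or more of the counted steps lay inside. Left as they are, this step's two barriers are 0.3 kcal/mol apart; the sum comes to 37.8 kcal/mol with the median, 0.8 kcal/mol away: within the allowance; on this step the median added makes the miss larger, not smaller. This step belongs to the 106 steps counted.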